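Exam question: how do the four rival cycloaddition paths from this dipole and this alkene compare in barrier, and what distinguishes their transition states?

The dipole `C/[N+:4]([CH2-:6])=[CH:5]/c1ccc(F)cc1` has a methyl group on N4, with two carbons next to N4: the bare methylene end C6 and C5, which bears the fluorophenyl ring. The alkene `FC(F)(F)[CH:8]=[CH2:7]` has a bare methylene end C7 and, at C8, the trifluoromethyl group. Each end of the dipole must bond to one alkene carbon, so two bonds form and a five-membered ring holding N4 closes. On all four paths C5-N4 and the alkene bond C7-C8 each drop to a single bond.

The ends can be paired in two ways. In `C/[N+:4]([CH2-:6])=[CH:5]/c1ccc(F)cc1.FC(F)(F)[CH:8]=[CH2:7]>>C[N:4]1[CH2:6][C@H:8](C(F)(F)F)[CH2:7][C@@H:5]1c1ccc(F)cc1` the new bonds are C5-C7 and C6-C8, and C7 stands in the ring between the two substituted carbons; these are the substituted carbons apart paths. In `C/[N+:4]([CH2-:6])=[CH:5]/c1ccc(F)cc1.FC(F)(F)[CH:8]=[CH2:7]>>C[N:4]1[CH2:6][CH2:7][C@@H:8](C(F)(F)F)[C@H:5]1c1ccc(F)cc1` the new bonds are C5-C8 and C6-C7, and the two substituted carbons become ring neighbours; these are the substituted carbons bonded paths. Each pairing has an exo and an endo form. The exo substituted carbons apart path leads to `CN1C[C@H](C(F)(F)F)C[C@@H]1c1ccc(F)cc1` and the exo substituted carbons bonded path to `CN1CC[C@@H](C(F)(F)F)[C@H]1c1ccc(F)cc1`. The endo substituted carbons apart path leads to `CN1C[C@H](C(F)(F)F)C[C@H]1c1ccc(F)cc1` and the endo substituted carbons bonded path to `CN1CC[C@H](C(F)(F)F)[C@H]1c1ccc(F)cc1`.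

From the structures the forecaster expected that the frontier orbitals would govern the pairing. The forecaster reasoned that the aryl ring on C5 would draw off density and leave the largest occupied lobe on C6. The forecaster reasoned that the trifluoromethyl group would pull density from C8 and that the largest empty lobe would lie on C7. The forecaster argued that matching these lobes would pair C6 with C7 and C5 with C8. The forecaster judged that the substituted carbons bonded paths would have lower barriers than the apart paths. The forecaster thought that the trifluoromethyl group would offer no orbital overlap in an endo approach and would bring only repulsion with the nitrogen methyl group and the aryl ring. The forecaster expected that each exo path would have a lower barrier than its endo partner, by a gap smaller than the gap between the pairings.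

The setting, unless another is named: electronic energy, ωB97M-V/def2-TZVP//B3LYP-D3(BJ)/def2-SVP, the gas phase, with a barrier measured from the separated molecules. The blind forecast that the barriers would rise in the order the exo substituted carbons bonded path, the endo substituted carbons bonded path, the exo substituted carbons apart path and the endo substituted carbons apart path does not hold: in rising order of the barrier in electronic energy above the separated molecules at ωB97M-V/def2-TZVP//B3LYP-D3(BJ)/def2-SVP in the gas phase: the endo substituted carbons bonded path, -4.8 kcal/mol, and the endo substituted carbons apart path, -4.4 kcal/mol, and the exo substituted carbons apart path, -3.9 kcal/mol, about the same; the exo substituted carbons bonded path, -1.8 kcal/mol.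

The two endo paths stand side by side here: the barrier in electronic energy above the separated molecules at ωB97M-V/def2-TZVP//B3LYP-D3(BJ)/def2-SVP in the gas phase of the endo substituted carbons bonded path and that of the endo substituted carbons apart path lie 0.4 kcal/mol apart, which counts as about the same. The endo substituted carbons bonded path and the endo substituted carbons apart path lie too close to name a winner. Turning to the exo substituted carbons apart path, the barrier in electronic energy above the separated molecules at ωB97M-V/def2-TZVP//B3LYP-D3(BJ)/def2-SVP in the gas phase of the endo substituted carbons bonded path and that of the exo substituted carbons apart path lie 0.9 kcal/mol apart, which counts as about the same. For the exo substituted carbons bonded path, the barrier in electronic energy above the separated molecules at ωB97M-V/def2-TZVP//B3LYP-D3(BJ)/def2-SVP in the gas phase of the exo substituted carbons bonded path lies 3.0 kcal/mol above that of the endo substituted carbons bonded path. The series spans a range of 3.0 kcal/mol between the lowest and the highest value of the barrier in electronic energy above the separated molecules at ωB97M-V/def2-TZVP//B3LYP-D3(BJ)/def2-SVP in the gas phase in the series.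

For the transition states themselves, the charges are IAO charges and the bond orders are of Wiberg's kind, in the IAO basis, at B3LYP-D3(BJ)/def2-SVP. The transition state is early in all four paths. For the two exo paths, on average the two forming bonds stand at 19% of their change in bond order at the transition state of the exo substituted carbons apart path, and on average the two forming bonds stand at 23% of their change in bond order at the transition state of the exo substituted carbons bonded path. For the two endo paths, on average the two forming bonds stand at 21% of their change in bond order at the transition state of the endo substituted carbons apart path, and on average the two forming bonds stand at 19% of their change in bond order at the transition state of the endo substituted carbons bonded path.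

Do the two new bonds move in balance? In rising order of the synchronicity at the transition state: the exo substituted carbons bonded path, 0.78, and the endo substituted carbons bonded path, 0.82, about the same; the endo substituted carbons apart path, 0.97, and the exo substituted carbons apart path, 1.00, about the same. In detail, C5-C7 and C6-C8 are about equally far along at the transition state of the endo substituted carbons apart path, and at the transition state of the exo substituted carbons apart path, C5-C7 and C6-C8 are about equally far along.

What do the alkene carbons carry at these saddle points? The calculation places -0.29 e on C7 at the transition state of the exo substituted carbons apart path and -0.23 e on C8. The same two atoms carry -0.27 e on C7 at the transition state of the exo substituted carbons bonded path and -0.26 e on C8. Next stand -0.29 e on C7 at the transition state of the endo substituted carbons apart path and -0.24 e on C8. The fourth pair is -0.28 e on C7 at the transition state of the endo substituted carbons bonded path and -0.24 e on C8.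

As for the products, in rising order of the reaction energy in electronic energy between the separate, relaxed molecules of the two sides at ωB97M-V/def2-TZVP//B3LYP-D3(BJ)/def2-SVP in the gas phase: the endo substituted carbons apart path, -77.0 kcal/mol, and the endo substituted carbons bonded path, -77.0 kcal/mol, and the exo substituted carbons apart path, -76.7 kcal/mol, about the same; the exo substituted carbons bonded path, -73.8 kcal/mol.

Each path has one further barrier figure. The first is a barrier on the exo substituted carbons apart path of -6.7 kcal/mol in electronic energy above the separated molecules at B3LYP-D3(BJ)/def2-SVP in the gas phase. Then comes a barrier on the exo substituted carbons bonded path of -5.5 kcal/mol in electronic energy above the separated molecules at B3LYP-D3(BJ)/def2-SVP in the gas phase. Also computed is a barrier on the endo substituted carbons apart path of -7.5 kcal/mol in electronic energy above the separated molecules at B3LYP-D3(BJ)/def2-SVP in the gas phase. Beside these stands a barrier on the endo substituted carbons bonded path of -8.6 kcal/mol in electronic energy above the separated molecules at B3LYP-D3(BJ)/def2-SVP in the gas phase.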